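Two new bonds have to be made in `CC[C:1](C)=[N+:8]=[N-:7].Cl[C:9]#[CH:6]>>CC[C@:1]1(C)[N:8]=[N:7][CH:6]=[C:9]1Cl`: C1-C9 forms between the diazo carbon and the alkyne carbon that carries chlorine, and N7-C6 forms between the terminal nitrogen and the alkyne carbon that carries hydrogen. What gives way elsewhere is multiple bonding: C1-N8 drops to a single bond, and C9-C6 drops to a double bond. The step drawn here, read from left to right, is a 1,3-dipolar cycloaddition of a diazo compound to an alkyne.

One reactant, `CC[C:1](C)=[N+:8]=[N-:7]`, is the diazo compound. Its C1 is joined to N8 by a double bond, and N8 is joined to N7 by another; the formal charges stand as plus on the central nitrogen N8 and minus on the terminal nitrogen N7. The other reactant, `Cl[C:9]#[CH:6]`, is the alkyne, with C9 and C6 joined by a triple bond. At the reacting atoms, C1 carries an ethyl group and a methyl group and has no hydrogen. C9 carries chlorine, and C6 carries hydrogen. N7 and N8 carry no substituent. The labels fix the orientation as drawn: the carbon with the ethyl and methyl groups bonds to the carbon with chlorine, and the terminal nitrogen bonds to the carbon with hydrogen.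

The product, `CC[C@:1]1(C)[N:8]=[N:7][CH:6]=[C:9]1Cl`, is a ring of five atoms, read round as C1, N8, N7, C6 and C9. N8-N7 is drawn as a double bond in the diazo compound and in the product alike, and the product carries a formal charge on neither nitrogen. C1 now has four different neighbours, the ethyl group, the methyl group, N8 and C9, and is drawn as a stereocentre. Chlorine stays on C9, a ring carbon next to C1, and hydrogen stays on C6, a ring carbon next to N7. Every atom of both reactants is kept in the product.

At the saddle point the reacting atoms C1, N8, N7, C6 and C9 form a ring of five atoms, and the path runs from that point down to both ends. How far have C1-C9 and N7-C6 come at that point, and where does this step stand among its like?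

How far a bond has come means the share that it has made of its change in Wiberg bond order between the path's two ends; energies are electronic, at B3LYP-D3(BJ)/def2-SVP, in the gas phase, counted from the complex of the two partners. This step's barrier is 11.7 kcal/mol and its reaction energy -58.0 kcal/mol. At the saddle point C1-C9 measures 2.30 Å (bond order 0.26) and N7-C6 measures 2.40 Å (bond order 0.22). On the mean the two forming bonds have come 23% of their way at the saddle point; the 233 steps of its class computed alike show a median of 27%, eight of ten between 23% and 30%: this step lies at the lower edge of that span, within a point of its end. These steps split at their median reaction energy, -44.0 kcal/mol: the more downhill half has its saddle points at a median of 25%, the other half at 28%: in this class the bonds have come less far at the saddle points of the more downhill steps; this step is of the more downhill half. Its class beside two others computed alike, in the order of their median reaction energies; each gives that median and the median of how far the bonds have come at the saddle points: this step's class, 233 steps: -44.0 kcal/mol, 27%; a [3,3]-sigmatropic rearrangement of an allylic cyanate or thiocyanate to an isocyanate or isothiocyanate, 162 steps: -29.8 kcal/mol, 38%; a 1,5-electrocyclisation of a vinyldiazo compound to a 3H-pyrazole, 58 steps: -2.4 kcal/mol, 41%. In this step's class the bonds have come within 4 points of the class's median in eight of ten or more of the steps: so much to allow for on a next step of the class; less far the more downhill that next step is. At the more reliable ωB97M-V/def2-TZVP the median reaction energy for the 1,5-electrocyclisation of a vinyldiazo compound to a 3H-pyrazole would be about -9 kcal/mol in place of -2.4 kcal/mol.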